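Notes on one step, read off the drawing first: `COC(=O)[N-:6][N+:9](C)=[CH2:4].CN(C)[CH:5]=[CH2:3]>>COC(=O)[N:6]1[N:9](C)[CH2:4][C@H:5](N(C)C)[CH2:3]1`. N6 carries the ester group and a formal negative charge. Next to it, N9 carries a methyl group and a formal positive charge, and a double bond ties N9 to the methylene end C4. On the other molecule, C5 bears the dimethylamino group and C3 is the bare methylene end of the double bond. Two bonds must form: C4-C5 and N6-C3. C4-N9 drops to a single bond, and C5-C3 drops to a single bond. The drawn product is a five-membered ring with both nitrogens in it.

As drawn, from left to right, this step is a 1,3-dipolar cycloaddition of an azomethine imine to an alkene.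

From the structures one would expect the dimethylamino group to shrink the gap between the filled orbital of the alkene and the empty orbital of the dipole, and that should pull the barrier down. The forecaster thought the ester on N6 would temper the nucleophilic end of the dipole, but it reasoned that the carbonyl would also lower the empty orbital. On the energy of the whole step, the forecaster reasoned that two pi bonds would become two sigma bonds, and that the loss of charge separation would add to the gain. Lost delocalisation should offset part of that. The forecaster expected a step that runs downhill.

Before any energy, the convention: unless the sentence names something else, read every energy as electronic energy at ωB97M-V/def2-TZVP on geometries from B3LYP-D3(BJ)/def2-SVP in the gas phase and every barrier as measured from the separated molecules. The transition state here is exo. This saddle point lies at a barrier of 13.2 kcal/mol above the separated molecules, in electronic energy at ωB97M-V/def2-TZVP//B3LYP-D3(BJ)/def2-SVP in the gas phase. The blind forecast of 12.0 kcal/mol for the barrier in electronic energy above the separated molecules at ωB97M-V/def2-TZVP//B3LYP-D3(BJ)/def2-SVP in the gas phase lies 1.2 kcal/mol under the calculated value and counts as a hit.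

Now the kind of energy, starting from that bare electronic value. Next in line stands a barrier of 14.5 kcal/mol above the separated molecules, in electronic energy with zero-point energy at ωB97M-V/def2-TZVP//B3LYP-D3(BJ)/def2-SVP in the gas phase. The enthalpy of activation is the enthalpy of the saddle point minus that of the starting point, with the zero-point and thermal terms of both included. For that quantity the calculation has a barrier of 13.9 kcal/mol above the separated molecules, in enthalpy at ωB97M-V/def2-TZVP//B3LYP-D3(BJ)/def2-SVP in the gas phase. One stop on comes a barrier of 27.6 kcal/mol above the separated molecules, in free energy (harmonic, 1 atm) at ωB97M-V/def2-TZVP//B3LYP-D3(BJ)/def2-SVP in the gas phase. Changing how the low modes are handled gives a barrier of 28.2 kcal/mol above the separated molecules, in free energy (low modes after Grimme, 1 atm) at ωB97M-V/def2-TZVP//B3LYP-D3(BJ)/def2-SVP in the gas phase. The standard state is the last thing to change, and the harmonic count then has a barrier of 25.7 kcal/mol above the separated molecules, in free energy (harmonic, 1 M) at ωB97M-V/def2-TZVP//B3LYP-D3(BJ)/def2-SVP in the gas phase. Its partner with the Grimme treatment has a barrier of 26.3 kcal/mol above the separated molecules, in free energy (low modes after Grimme, 1 M) at ωB97M-V/def2-TZVP//B3LYP-D3(BJ)/def2-SVP in the gas phase.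

Now the zero. The two molecules can be taken apart, or as the complex they form at the reactant end of the path. That complex as zero gives a barrier of 20.2 kcal/mol above the complex of the two partners, in electronic energy at ωB97M-V/def2-TZVP//B3LYP-D3(BJ)/def2-SVP in the gas phase. The same zero yields a barrier of 22.9 kcal/mol above the complex of the two partners, in free energy (harmonic, 1 atm) at ωB97M-V/def2-TZVP//B3LYP-D3(BJ)/def2-SVP in the gas phase.

Last, where the step leads. The path shows a reaction energy that comes to -36.3 kcal/mol between the minima at the two ends of the path, in electronic energy at ωB97M-V/def2-TZVP//B3LYP-D3(BJ)/def2-SVP in the gas phase. The calculation also has a reaction energy that comes to -31.3 kcal/mol between the minima at the two ends of the path, in electronic energy at B3LYP-D3(BJ)/def2-SVP in the gas phase. The step carries a reaction energy that comes to -45.3 kcal/mol between the separate, relaxed molecules of the two sides, in electronic energy at ωB97M-V/def2-TZVP//B3LYP-D3(BJ)/def2-SVP in the gas phase. The blind forecast of -32.0 kcal/mol for the reaction energy in electronic energy between the separate, relaxed molecules of the two sides at ωB97M-V/def2-TZVP//B3LYP-D3(BJ)/def2-SVP in the gas phase lies 13.3 kcal/mol over the calculated value.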